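The reactant `[H]/N=[CH:5]/[C:1](C)(C)[C:6](=[O:2])[NH:8]C` is an open-chain molecule built around a quaternary carbon, C1. This carbon bears two methyl groups, the aldimine carbon C5 and the carbonyl carbon C6 of a secondary amide. C5 carries one hydrogen and is doubly bonded to an unlabelled nitrogen that bears a hydrogen of its own. C6 is doubly bonded to O2 and singly bonded to N8, and N8 holds a hydrogen and a methyl group. On the product side stand two molecules, the ketene `C[C:1](C)=[C:6]=[O:2]` and the amidine `[H]/N=[CH:5]/[NH:8]C`. Reading from one drawing to the other, N8-C5 forms, C1-C5 breaks and N8-C6 breaks. C1-C6 rises to a double bond. The amide nitrogen thus changes its partner from the carbonyl carbon to the imine carbon, and the quaternary carbon is left with its two methyl groups and C6 alone. At the transition state the atoms C1, C5, N8 and C6 make up a ring of four, and O2 stands outside that ring, attached to C6.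

The end points need a word ahead of the numbers: at the product end of the path the product molecules lie side by side in one complex.

How far has each of the changing bonds come at the saddle point?

Bond by bond, the Wiberg order (IAO basis, at B3LYP-D3(BJ)/def2-SVP) at the reactant end of the path, then at the transition state, then at the product end: N8-C5 0.00, 0.74, 1.20; C1-C5 0.98, 0.58, 0.00; N8-C6 1.26, 0.79, 0.00; C1-C6 0.90, 1.08, 1.70; C6-O2 1.68, 1.86, 2.00.

Three of these bonds form or break, and two of them meet at the amide nitrogen. In the calculation, of the bonds that form or break, N8-C5, which forms, has come furthest at the transition state, 62% of its change in bond order, and N8-C6, which breaks, least, 38%. Both bonds named there belong to N8, one reaching to the imine carbon and one to the carbonyl carbon. How evenly do the three bonds share the change? By the computed bond orders, the synchronicity at the transition state is 0.84: it is counted only over the bonds that form or break (N8-C5, C1-C5 and N8-C6), not over those that only change their order, and 1 would mean that all of them have gone through the same share of their change in bond order.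

The next question concerns the atoms themselves. Which of the five labelled atoms shows a charge at the saddle point that lies outside the values at the two ends?

The IAO charges on the labelled atoms, at B3LYP-D3(BJ)/def2-SVP, in e, each at the reactant end of the path, at the transition state and at the product end: C5 0.07, 0.11, 0.14; C1 -0.02, -0.10, -0.17; C6 0.41, 0.42, 0.39; N8 -0.33, -0.17, -0.32; O2 -0.51, -0.39, -0.31.

The atom to look at is again the amide nitrogen, which at the saddle point sits between C6 and C5 in the ring of four and keeps its hydrogen and its methyl group throughout. The computed charges show that N8 is more positive at the transition state than at either end of the path: by 0.16 e than at the reactant end, by 0.15 e than at the product end. What of the five labelled atoms as a set? Here taken together, the labelled atoms bear less charge, whatever its sign, at the transition state than at either end of the path.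

How high is the climb to this ring of four? For this step the calculation gives a barrier of 70.4 kcal/mol in electronic energy above the minimum at the reactant end of the path at ωB97M-V/def2-TZVP//B3LYP-D3(BJ)/def2-SVP in the gas phase.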